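The forecaster pictured two polarised molecules at first sight of the structures. The reaction as drawn is `O=c1o[cH:1][cH:6][cH:4][cH:9]1.CN(C)/[CH:7]=[CH:5]/C#N>>CN(C)[C@H:7]1[C@H:9]2C(=O)O[C@H:1]([CH:6]=[CH:4]2)[C@@H:5]1C#N`. As drawn, from left to right, this step is a Diels-Alder reaction of a 2-pyrone with an alkene. Here partner A is `O=c1[cH:9][cH:4][cH:6][cH:1]o1`, which bears C1, C4, C6 and C9, and partner B is `CN(C)/[CH:7]=[CH:5]/C#N`, which bears C5 and C7. The ring of partner A has six atoms: the ring oxygen, the carbonyl carbon and the four carbons C1, C6, C4 and C9. C1 stands next to the ring oxygen, and C9 stands next to the carbonyl carbon. In partner B, C7 bears the dimethylamino group and C5 bears the cyano group. Two bonds form, C9-C7 and C1-C5. C4-C6 rises to a double bond, and C7-C5 drops to a single bond. In the product a new ring of six carbons closes, and the ester link stays as a bridge between C1 and C9.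

The forecaster reasoned that C5 would be the nucleophilic end of partner B and that C7 would be its electrophilic end. It reasoned that C1 would be the electrophilic end of partner A and that C9 would carry the larger electron density. The forecaster argued that these matched ends would meet in C1-C5 and C9-C7. The forecaster expected a strongly asynchronous transition state from this match. C1-C5 should be the bond that is well advanced at the saddle point, and C9-C7 should still be long. The forecaster reasoned that the amine-bearing C7 would be stabilised as an iminium-like centre, which would leave its bond long. From these ideas it guessed a length for each forming bond. The forecaster reasoned that partner A would have to sacrifice a ring stabilisation of its own. It reasoned that the step would be electronically demanding and that the push-pull polarisation should ease it. It judged that these opposing effects should settle the barrier height. The forecaster concluded that the transition state would be central overall.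

The calculation locates a saddle point with a single imaginary frequency of 327i cm-1. The path has a single stage. At that saddle point the structure shows a C9-C7 distance of 2.77 Å at the transition state. The forecast of 2.70 Å for C9-C7 turned out 0.07 Å too short, which counts as a hit. For the other new bond, the optimised structure has a C1-C5 distance of 1.82 Å. The forecast of 2.05 Å for C1-C5 turned out 0.23 Å too long. The path then arrives at a C9-C7 distance of 1.59 Å at the product end of the path and a C1-C5 distance of 1.56 Å.

How high is the climb to that saddle point? For this question, unless the sentence names something else, read every energy as enthalpy at M06-2X/def2-TZVP on geometries from B3LYP-D3(BJ)/def2-SVP in the gas phase and every barrier as measured from the separated molecules. Across the methods tried, on the geometries optimised at B3LYP-D3(BJ)/def2-SVP, the saddle point's and those of the minima on both sides, the barrier in enthalpy above the separated molecules in the gas phase comes to 14.6 kcal/mol at B3LYP-D3(BJ)/def2-SVP, 19.1 kcal/mol at B3LYP-D3(BJ)/def2-TZVP, 15.4 kcal/mol at M06-2X/6-311+G(d,p), 20.8 kcal/mol at ωB97X-D/def2-TZVP and 18.4 kcal/mol at M06-2X/def2-TZVP. The blind forecast of 22.0 kcal/mol for the barrier in enthalpy above the separated molecules at M06-2X/def2-TZVP//B3LYP-D3(BJ)/def2-SVP in the gas phase turned out 3.6 kcal/mol too high.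

The barrier, counted from the separated molecules, rises by 2.6 kcal/mol on the way from the gas phase into the SMD (solvation model based on density) continuum model of toluene, at B3LYP-D3(BJ)/def2-SVP, in electronic energy. The barrier, counted from the separated molecules, rises by 2.7 kcal/mol on the way from the gas phase into the SMD (solvation model based on density) continuum model of acetonitrile, at B3LYP-D3(BJ)/def2-SVP, in electronic energy. Over the whole step, the calculation arrives at a reaction energy of -9.6 kcal/mol at M06-2X/def2-TZVP//B3LYP-D3(BJ)/def2-SVP in the gas phase, in enthalpy, between the separate, relaxed molecules of the two sides.

The frontier orbitals of the separate molecules are the next thing to read. Partner A has the HOMO of partner A at -6.7 eV at B3LYP-D3(BJ)/def2-SVP and the LUMO of partner A at -1.9 eV at B3LYP-D3(BJ)/def2-SVP. Partner B has the HOMO of partner B at -5.9 eV at B3LYP-D3(BJ)/def2-SVP and the LUMO of partner B at -0.4 eV at B3LYP-D3(BJ)/def2-SVP. The gap from the HOMO of partner B to the LUMO of partner A at B3LYP-D3(BJ)/def2-SVP, 4.0 eV, is smaller than the gap from the HOMO of partner A to the LUMO of partner B at B3LYP-D3(BJ)/def2-SVP, 6.3 eV.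

Charge and bonding at the saddle point come last. For these, bond orders are Wiberg bond orders in the IAO basis and charges are IAO charges, at B3LYP-D3(BJ)/def2-SVP. Partner B has given up 0.32 e of charge at the transition state, and partner A has taken up 0.32 e of charge at the transition state. Following single atoms along the path, the calculation has a charge of -0.32 e on C5 at the reactant end of the path, set beside a charge of -0.21 e on C5 at the transition state. The same comparison for another reacting carbon has a charge of -0.22 e on C9 at the reactant end of the path, set beside a charge of -0.30 e on C9 at the transition state.

The new bonds appear at the saddle point as C9-C7 with a bond order of 0.16 and C1-C5 with a bond order of 0.63. Inside partner A the same structure has C4-C6 with a bond order of 1.55, C9-C4 with a bond order of 1.36 and C6-C1 with a bond order of 1.17. Inside partner B it has C7-C5 with a bond order of 1.17. What does the motion across the saddle point look like? Of the stretching of the two forming bonds in the imaginary mode, C1-C5 makes up 80%. How far have the two new bonds come? C9-C7 has made 17% of its change in bond order at the transition state, and C1-C5 has made 66% of its change in bond order. On average the two forming bonds stand at 42% of their change in bond order. The blind forecast that the transition state would be central holds: the saddle point is central.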